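Which bonds have to be made and which have to change, label by label, in `C[C:10](=[O:7])[CH:4]=[C:5]=[O:1].CC[C:2]#[CH:8]>>CC[c:2]1[c:5](=[O:1])[cH:4][c:10](C)[o:7][cH:8]1`?

The step drawn here, read from left to right, is a [4+2] cycloaddition of an alpha-oxoketene with an alkyne to a 4H-pyran-4-one.

What is the first molecule? `C[C:10](=[O:7])[CH:4]=[C:5]=[O:1]` has a chain of four carbons. The chain starts with a methyl group on C10, and C10 also carries O7 by a double bond, as a ketone carbon. C4 carries one hydrogen and joins C10 to C5 by the single bond C10-C4. C5 is the central carbon of the ketene: it has a double bond to C4 and a double bond to O1. Read from O7 to C5, the atoms O7, C10, C4 and C5 are two double bonds joined by one single bond.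

What is the second molecule? `[CH:8]#[C:2]CC` is a terminal alkyne. C8 is its end carbon and carries one hydrogen, and C2 carries an ethyl group.

Which bonds are new? Two bonds form, O7-C8 and C5-C2. The ketone oxygen joins the hydrogen-bearing end of the alkyne, and the central ketene carbon joins the ethyl-bearing carbon.

Which drawn bonds change their order? O7-C10 drops to a single bond, and so does C4-C5. C10-C4 rises to a double bond. C8-C2 is a triple bond in the alkyne and a double bond in the product. C5-O1 is drawn as a double bond on both sides of the arrow, so the drawing gives it no change.

What does the product have that the reactants lack? `CC[c:2]1[cH:8][o:7][c:10](C)[cH:4][c:5]1=[O:1]` has a six-membered ring, closed by the two new bonds, with O7 as its one ring oxygen. The ring carries a ketone at C5, the ethyl group at C2 and the methyl group at C10, while C4 and C8 each keep their hydrogen.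

In this class two molecules meet at the saddle point; level, geometries and harmonic frequencies: B3LYP-D3(BJ)/def2-SVP; ideal gases, 298.15 K, 1 atm each; barriers count from the separated molecules.

A Gibbs free energy of activation adds to the electronic barrier the changes in zero-point energy, thermal enthalpy and, times minus the temperature, entropy.

In electronic energy 15.5 kcal/mol, in free energy 28.8 kcal/mol: this reaction's correction comes to +13.3 kcal/mol.

By itself the entropy term is +12.5 kcal/mol: two molecules that moved freely are one unit at the saddle point, and that motion is now vibration.

Over 239 counted reactions of the class: a median of +12.7 kcal/mol, +11.4 kcal/mol to +13.9 kcal/mol for four in five; here it lies inside that range.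

A margin of 1.3 kcal/mol around the electronic barrier plus 12.7 kcal/mol took in at least four in five of these reactions: keep it for a further reaction.

This reaction's own sum, 28.2 kcal/mol, misses the computed 28.8 kcal/mol by 0.6 kcal/mol: inside the margin. This step's electronic barrier is better taken from ωB97M-V/def2-TZVP, which on the same geometries gives 24.0 kcal/mol.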